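What can be read off the drawing alone, `CC[C:4](/[CH:5]=[N:3]/c1ccccc1Cl)=[N+:7]=[N-:8]>>CC[c:4]1[cH:5][n:3](-c2ccccc2Cl)[n:8][n:7]1`? The forecaster reasoned that the terminal diazo nitrogen N8 would reach across to the imine nitrogen N3 and close the chain. The step drawn here, read from left to right, is a ring closure of an alpha-diazoimine to a 1,2,3-triazole. The drawn facts are few. The ethyl group stands on C4 and the ortho-chlorophenyl group stands on N3. N3-N8 forms, and nothing is drawn as broken. The product has a five-membered ring with three nitrogens in it.

What would such a closure have to pay for? The forecaster reasoned that no bond would break. The forecaster argued that the cost would lie in lost conjugation and in bending the linear diazo unit out of its preferred geometry. Bringing the two nitrogens together against the repulsion of their lone pairs should add to that cost. What would pay it back? The forecaster reasoned that the aromatic ring of the product would make the closure strongly downhill. A closure that favourable should have an early transition state, with the new bond still long and the diazo unit only partly bent. The forecaster assumed that such a closure would keep its barrier in check.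

Three things need checking: the climb, the new bond and the position of the transition state. An energy means nothing until its terms are fixed. The setting, unless another is named: electronic energy, ωB97M-V/def2-TZVP//B3LYP-D3(BJ)/def2-SVP, the gas phase, with a barrier measured from the minimum at the reactant end of the path. How far does the closure run from end to end? The calculation gives a reaction energy of -24.3 kcal/mol between the minima at the two ends of the path, in electronic energy at ωB97M-V/def2-TZVP//B3LYP-D3(BJ)/def2-SVP in the gas phase. Does an intermediate interrupt the way? The path runs in one stage. How high, then, is the climb? The computed profile shows a barrier that comes to 8.9 kcal/mol above the minimum at the reactant end of the path, in electronic energy at ωB97M-V/def2-TZVP//B3LYP-D3(BJ)/def2-SVP in the gas phase. The blind forecast of 13.0 kcal/mol for the barrier in electronic energy above the minimum at the reactant end of the path at ωB97M-V/def2-TZVP//B3LYP-D3(BJ)/def2-SVP in the gas phase proved 4.1 kcal/mol too high.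

Geometry is the next thing to ask about. Where does the new bond end up? The closed ring has N3-N8 at 1.36 Å at the product end of the path. And what separates the two nitrogens at the top of the climb? The optimised structure has N3-N8 at 2.32 Å at the transition state. The forecast of 1.95 Å for N3-N8 proved 0.37 Å too short.

Distance alone leaves the electrons unaccounted for, and two more quantities need a definition. By bond order is meant the Wiberg bond order in the IAO basis, by charge the IAO charge, at B3LYP-D3(BJ)/def2-SVP. What do the two atoms being joined carry? For the imine nitrogen, the calculation sets a charge of -0.31 e on N3 at the reactant end of the path beside a charge of -0.27 e on N3 at the transition state. The terminal diazo nitrogen shows a charge of -0.08 e on N8 at the reactant end of the path beside a charge of -0.04 e on N8 at the transition state.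

How far has the bonding moved at the top of the climb? The new bond has an N3-N8 bond order of 0.28. Its neighbours along the chain show an N3-C5 bond order of 1.63, a C5-C4 bond order of 1.23 and an N7-N8 bond order of 2.24. N3-N8 has covered 18% of the way to its product bond order. The blind forecast that the transition state would be early holds: this is an early transition state.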